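`C[N:3]([CH2:4][CH:8]=[CH2:5])[C:1](c1ccccc1Cl)=[CH2:9]`

I start from the drawing. N3 carries a methyl group and an allyl chain that begins at C4. C1 carries an ortho-chlorophenyl ring and the methylene end C9. The allyl chain runs through C8 to the methylene end C5. The reaction as drawn is `C[N:3]([CH2:4][CH:8]=[CH2:5])[C:1](c1ccccc1Cl)=[CH2:9]>>C/[N:3]=[C:1](/c1ccccc1Cl)[CH2:9][CH2:5][CH:8]=[CH2:4]`.

The step drawn here, read from left to right, is a Claisen-type [3,3]-sigmatropic rearrangement of an allyl vinyl or allyl aryl ether, sulfide or amine.

I commit to the bonds. C9-C5 forms. N3-C4 breaks. C1-N3 rises to a double bond, and C4-C8 rises to a double bond. C9-C1 drops to a single bond, and C8-C5 drops to a single bond. The reacting atoms form a ring of six atoms, a chair at the saddle point.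

What should the structures alone suggest? The forecaster reasoned that the nitrogen lone pair should make C9 electron rich and help it attack C5. The forecaster thought that the N3-C4 bond would still have to stretch considerably. The forecaster reasoned that the new carbon-nitrogen double bond would be a strong driving force. It expected conjugation of that bond with the aryl ring to add to the energy released. It thought that trading a weak carbon-nitrogen single bond for a carbon-carbon single bond would help too.

Now I need an energy. What follows is electronic energy at ωB97M-V/def2-TZVP on geometries from B3LYP-D3(BJ)/def2-SVP in the gas phase wherever nothing else is named, with each barrier counted from the reactant at its lowest located minimum. The calculation gives a barrier of 41.2 kcal/mol in electronic energy above the reactant at its lowest located minimum at ωB97M-V/def2-TZVP//B3LYP-D3(BJ)/def2-SVP in the gas phase. The blind forecast of 29.0 kcal/mol for the barrier in electronic energy above the reactant at its lowest located minimum at ωB97M-V/def2-TZVP//B3LYP-D3(BJ)/def2-SVP in the gas phase lies 12.2 kcal/mol under the calculated value.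

Where does the count start? The path has a reactant end of its own, and I take that minimum next. Counted that way, the step has a barrier of 41.2 kcal/mol in electronic energy above the minimum at the reactant end of the path at ωB97M-V/def2-TZVP//B3LYP-D3(BJ)/def2-SVP in the gas phase.

Now I keep the structures and swap the level. Keeping the structures of the saddle point and of the minima on both sides as B3LYP-D3(BJ)/def2-SVP gave them, the barrier in electronic energy above the reactant at its lowest located minimum in the gas phase is 37.7 kcal/mol at B3LYP-D3(BJ)/def2-SVP, 39.6 kcal/mol at M06-2X/6-311+G(d,p), 42.4 kcal/mol at ωB97X-D/def2-TZVP and 41.2 kcal/mol at ωB97M-V/def2-TZVP. I measure each change against the geometry's own level. In electronic energy in the gas phase, the change from B3LYP-D3(BJ)/def2-SVP to M06-2X/6-311+G(d,p)//B3LYP-D3(BJ)/def2-SVP raises the barrier, counted from the reactant at its lowest located minimum, by 1.9 kcal/mol. The second comparison is of the same kind. In electronic energy in the gas phase, the change from B3LYP-D3(BJ)/def2-SVP to ωB97X-D/def2-TZVP//B3LYP-D3(BJ)/def2-SVP raises the barrier, counted from the reactant at its lowest located minimum, by 4.7 kcal/mol.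

Last I put a continuum around the molecule, three times over. Going from the gas phase to a conductor-like polarizable continuum model of toluene at B3LYP-D3(BJ)/def2-SVP, in electronic energy, moves the barrier, counted from the reactant at its lowest located minimum, by 0.5 kcal/mol, which counts as about the same. I change the model next. Going from the gas phase to the SMD (solvation model based on density) continuum model of toluene at B3LYP-D3(BJ)/def2-SVP, in electronic energy, moves the barrier, counted from the reactant at its lowest located minimum, by 0.7 kcal/mol, which counts as about the same. Then I change the solvent. Going from the gas phase to the SMD (solvation model based on density) continuum model of acetonitrile at B3LYP-D3(BJ)/def2-SVP, in electronic energy, lowers the barrier, counted from the reactant at its lowest located minimum, by 1.2 kcal/mol.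

Where does the step lead? The path ends with a reaction energy of -6.2 kcal/mol in electronic energy between the minima at the two ends of the path at ωB97M-V/def2-TZVP//B3LYP-D3(BJ)/def2-SVP in the gas phase. The step also has a reaction energy of -5.0 kcal/mol in electronic energy between the minima at the two ends of the path at B3LYP-D3(BJ)/def2-SVP in the gas phase. The calculation adds a reaction energy of -6.2 kcal/mol in electronic energy between the separate, relaxed molecules of the two sides at ωB97M-V/def2-TZVP//B3LYP-D3(BJ)/def2-SVP in the gas phase. The blind forecast of -16.0 kcal/mol for the reaction energy in electronic energy between the separate, relaxed molecules of the two sides at ωB97M-V/def2-TZVP//B3LYP-D3(BJ)/def2-SVP in the gas phase lies 9.8 kcal/mol under the calculated value.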